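The forecaster's first thought on seeing the structures would be that four atoms have to close a ring. Let us draw what it saw. The reactant is `C[O:3][C:7](C)(C)[CH2:5][N:4]=O`. O3 carries a methyl group and is bonded to C7, C7 carries two methyl groups and the methylene carbon C5, and C5 carries the nitroso nitrogen N4. The products are `C[O:3][N:4]=O` and `C[C:7](C)=[CH2:5]`. So we can read the bookkeeping straight off the board: O3-N4 forms, N4-C5 breaks, O3-C7 breaks, and the link between C7 and C5 is drawn single on the left and double on the right. O3, C7, C5 and N4 are the four corners.

Now the reasoning. The forecaster reasoned that a four-center shift of an alkoxy group with loss of an alkene should be a disfavored process. It expected the cost to be eased by the substituents. The forecaster argued that the two methyl groups on C7 would stabilize positive charge building there as the oxygen departs. It thought that the nitroso nitrogen would readily accept the migrating oxygen. Even so, the forecaster judged that the four-center geometry, with charge separated and no medium around it, would keep the price up, and that reasoning led to its figure for the barrier.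

On the geometry, the forecaster expected the nitrogen-carbon bond to be stretched beyond its normal length at the saddle point. It expected the oxygen-nitrogen bond to be only partly made there, and a little the shorter of the two. The forecaster pictured bond making and bond breaking as both roughly midway, and from that it guessed a central transition state.

Let us turn to the calculation, and begin with geometry. In the starting minimum the calculation gives an N4-C5 distance of 1.48 Å at the reactant end of the path and an O3-C7 distance of 1.42 Å. At the top of the path we find O3-N4 at 1.94 Å and N4-C5 at 2.01 Å and O3-C7 at 2.09 Å at the transition state. When the nitrite is made, the calculation gives an O3-N4 distance of 1.40 Å at the product end of the path. As for the course between the two ends, the path runs in one stage.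

How far has each bond come at the saddle point? A word on definitions before we go on: the charges are IAO charges and the bond orders are of Wiberg's kind, in the IAO basis, at B3LYP-D3(BJ)/def2-SVP. By that count, O3-N4 has made 43% of its change in bond order at the transition state, and N4-C5 has made 53% of its change in bond order. For the third bond, O3-C7 has made 71% of its change in bond order. The calculation also gives a bond order of 1.34 for C7-C5. Over the ring as a whole, on average the three forming and breaking bonds stand at 56% of their change in bond order.

The forecaster spoke of charge at C7, and we can put the relevant numbers on the board. The calculation gives C7 with a charge of 0.25 e at the reactant end of the path and O3 with a charge of -0.39 e. At the saddle point it gives C7 with a charge of 0.21 e at the transition state and O3 with a charge of -0.48 e.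

Now we need energies, and a convention for them: what follows is electronic energy at ωB97M-V/def2-TZVP on geometries from B3LYP-D3(BJ)/def2-SVP in the gas phase wherever nothing else is named, with each barrier counted from the minimum at the reactant end of the path. For the climb the calculation gives a barrier of 58.8 kcal/mol in electronic energy above the minimum at the reactant end of the path at ωB97M-V/def2-TZVP//B3LYP-D3(BJ)/def2-SVP in the gas phase. From end to end it gives a reaction energy of 15.1 kcal/mol in electronic energy between the minima at the two ends of the path at ωB97M-V/def2-TZVP//B3LYP-D3(BJ)/def2-SVP in the gas phase.

That leaves us to go through the items one at a time. On the new bond to nitrogen: the blind forecast of 1.95 Å for O3-N4 at the transition state came out 0.01 Å too long, which counts as a hit. On the bond from nitrogen to the methylene carbon: the forecast of 2.05 Å for N4-C5 came out 0.04 Å too long, which counts as a hit. On the position of the saddle point along the path: the blind forecast that the transition state would be central holds: this is a central transition state. On the height of the climb: the blind forecast of 45.0 kcal/mol for the barrier in electronic energy above the minimum at the reactant end of the path at ωB97M-V/def2-TZVP//B3LYP-D3(BJ)/def2-SVP in the gas phase came out 13.8 kcal/mol too low.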